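`N[C:6](O)=[O:1].C[C:3](C)=[CH2:4]>>C[C:3]1(C)[C:6](N)(O)[O:1][CH2:4]1`

Of the two carbons of the alkene double bond, is it the one bearing the two methyl groups that is most negative at the transition state, of the three places on the path?

Carbamic acid, `N[C:6](O)=[O:1]`, meets isobutene, `C[C:3](C)=[CH2:4]`, and the product `C[C:3]1(C)[C:6](N)(O)[O:1][CH2:4]1` is an oxetane, a ring of four atoms. Two bonds form, C3-C6 and C4-O1. For the carbamic acid and the alkene, at the reactant end of the path the two partners lie side by side in one complex.

Atom by atom, the IAO charge, at B3LYP-D3(BJ)/def2-SVP, in e at the reactant end of the path, then at the transition state, then at the product end: C3 0.04, -0.18, 0.00; C4 -0.31, -0.05, -0.04; O1 -0.51, -0.58, -0.44; C6 0.59, 0.60, 0.49.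

C3 is the alkene carbon that bears the two methyl groups and that bonds to the carbamic acid carbon; in the calculation, C3 is more negative at the transition state than at either end of the path: by 0.22 e than at the reactant end, by 0.18 e than at the product end.

C4 is the methylene end of the alkene, the carbon that bonds to the carbonyl oxygen, and the largest shift toward positive charge among the labelled atoms on the way to the transition state is C4's: 0.26 e.

Bond by bond, the Wiberg order (IAO basis, at B3LYP-D3(BJ)/def2-SVP) at the reactant end of the path, the transition state, the product end: C3-C6 0.00, 0.32, 0.90; C4-O1 0.00, 0.43, 0.95; C3-C4 1.91, 1.26, 0.98; C6-O1 1.69, 1.15, 0.92.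

The synchronicity at the transition state is 0.88: it is counted only over the bonds that form or break (C3-C6 and C4-O1), not over those that only change their order, and 1 would mean that all of them have gone through the same share of their change in bond order.

C3-C6 makes up 54% of the stretching of the two forming bonds in the transition state's imaginary mode (1042i cm-1): the largest share.

The Wiberg orders of an atom's own changing bonds, summed at the reactant end of the path, then at the transition state, then at the product end: C3 (C3-C6 and C3-C4): 1.91, 1.58, 1.88, with its lowest value at the transition state; C4 (C4-O1 and C3-C4): 1.91, 1.69, 1.93, with its lowest value at the transition state.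

Lowest at the transition state, by 0.10 or more against both ends, in 95, neither lowest nor highest by that much in 5, highest in 0: that is how the sum of the orders of an atom's changing bonds stands in every 100 labelled atoms, in the steps computed for this set as this one was, that have two or more such bonds and are more negative at the transition state than at either end of the path; C3 is among the 95 with the lowest sum at the transition state.

For the closing of the four-atom ring of C3, C4, O1 and C6 the calculation gives a barrier of 68.6 kcal/mol in electronic energy above the separated molecules at ωB97M-V/def2-TZVP//B3LYP-D3(BJ)/def2-SVP in the gas phase.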